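Start with the drawing: `CC[N+:6](=[CH2:1])[O-:7].C/[CH:4]=[CH:9]/CO>>CC[N:6]1[CH2:1][C@@H:9](CO)[C@H:4](C)[O:7]1`. N6 carries an ethyl group and a formal plus charge. O7 sits on it as the negatively charged oxygen, and C1 is a methylene end joined to N6 by a double bond. On the other partner, the double bond C4-C9 has a methyl group on C4 and a hydroxymethyl group on C9, drawn trans across it. The bond changes can be read straight off. C1-C9 forms, O7-C4 forms, C1-N6 drops to a single bond and C9-C4 drops to a single bond. The product is a five-membered ring through N6, C1, C9, C4 and O7, with the ethyl group on N6, the hydroxymethyl group on C9 and the methyl group on C4.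

As drawn, from left to right, this step is a 1,3-dipolar cycloaddition of a nitrone to an alkene.

For someone planning this step, the open questions are plain. How high is the barrier? How much energy comes out of the step? And how far do those two numbers differ from one level of theory to the next?

The calculation located the saddle point and the minima on both sides at B3LYP-D3(BJ)/def2-SVP, and every other level here is a single point on those geometries. At that saddle point the reacting atoms form a ring of five atoms, and the shape is endo, with the methyl group as the reference group. Here the level is B3LYP-D3(BJ)/def2-SVP in the gas phase, energies are told in electronic energy and a barrier is measured from the separated molecules, save where something else is named.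

The climb to the saddle point comes out as a barrier of 9.3 kcal/mol in electronic energy above the separated molecules at B3LYP-D3(BJ)/def2-SVP in the gas phase. The step as a whole comes with a -36.2 kcal/mol reaction energy in electronic energy between the separate, relaxed molecules of the two sides at B3LYP-D3(BJ)/def2-SVP in the gas phase.

From here on the atoms stay where the optimisation left them, and only the way the energy is worked out is new. What does B3LYP-D3(BJ)/6-31G(d) make of the climb? The answer is a barrier of 8.7 kcal/mol in electronic energy above the separated molecules at B3LYP-D3(BJ)/6-31G(d)//B3LYP-D3(BJ)/def2-SVP in the gas phase. Beside it stands a -37.6 kcal/mol reaction energy in electronic energy between the separate, relaxed molecules of the two sides at B3LYP-D3(BJ)/6-31G(d)//B3LYP-D3(BJ)/def2-SVP in the gas phase. With B3LYP-D3(BJ)/def2-SVP as the reference, B3LYP-D3(BJ)/6-31G(d)//B3LYP-D3(BJ)/def2-SVP moves the barrier, counted from the separated molecules, by no more than 0.6 kcal/mol, in electronic energy in the gas phase: the two values count as about the same.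

And with B3LYP-D3(BJ)/def2-TZVP, the third basis set on this list? The calculation arrives at a barrier of 15.5 kcal/mol in electronic energy above the separated molecules at B3LYP-D3(BJ)/def2-TZVP//B3LYP-D3(BJ)/def2-SVP in the gas phase. For the whole step there is a -28.1 kcal/mol reaction energy in electronic energy between the separate, relaxed molecules of the two sides at B3LYP-D3(BJ)/def2-TZVP//B3LYP-D3(BJ)/def2-SVP in the gas phase. With B3LYP-D3(BJ)/def2-SVP as the reference, B3LYP-D3(BJ)/def2-TZVP//B3LYP-D3(BJ)/def2-SVP gives a barrier, counted from the separated molecules, that is 6.2 kcal/mol higher, in electronic energy in the gas phase.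

Now a second functional, taken with each of two basis sets. What does PBE0-D3(BJ)/def2-SVP give? The climb is a barrier of 8.1 kcal/mol in electronic energy above the separated molecules at PBE0-D3(BJ)/def2-SVP//B3LYP-D3(BJ)/def2-SVP in the gas phase. The two sides of the reaction are separated by a -43.3 kcal/mol reaction energy in electronic energy between the separate, relaxed molecules of the two sides at PBE0-D3(BJ)/def2-SVP//B3LYP-D3(BJ)/def2-SVP in the gas phase. With B3LYP-D3(BJ)/def2-SVP as the reference, PBE0-D3(BJ)/def2-SVP//B3LYP-D3(BJ)/def2-SVP gives a barrier, counted from the separated molecules, that is 1.2 kcal/mol lower, in electronic energy in the gas phase.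

How do the numbers read at PBE0-D3(BJ)/def2-TZVP? The climb here is a barrier of 13.3 kcal/mol in electronic energy above the separated molecules at PBE0-D3(BJ)/def2-TZVP//B3LYP-D3(BJ)/def2-SVP in the gas phase. The step comes with a -37.2 kcal/mol reaction energy in electronic energy between the separate, relaxed molecules of the two sides at PBE0-D3(BJ)/def2-TZVP//B3LYP-D3(BJ)/def2-SVP in the gas phase. With B3LYP-D3(BJ)/def2-SVP as the reference, PBE0-D3(BJ)/def2-TZVP//B3LYP-D3(BJ)/def2-SVP gives a barrier, counted from the separated molecules, that is 4.0 kcal/mol higher, in electronic energy in the gas phase.

One level remains, and what does ωB97X-D/def2-TZVP give for this same saddle point? The calculation arrives at a barrier of 17.7 kcal/mol in electronic energy above the separated molecules at ωB97X-D/def2-TZVP//B3LYP-D3(BJ)/def2-SVP in the gas phase. For the whole step it has a -35.2 kcal/mol reaction energy in electronic energy between the separate, relaxed molecules of the two sides at ωB97X-D/def2-TZVP//B3LYP-D3(BJ)/def2-SVP in the gas phase. With B3LYP-D3(BJ)/def2-SVP as the reference, ωB97X-D/def2-TZVP//B3LYP-D3(BJ)/def2-SVP gives a barrier, counted from the separated molecules, that is 8.4 kcal/mol higher, in electronic energy in the gas phase.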